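`C=C/[CH:7]=[N+:8](/C)[O-:6].FC(F)(F)[C:4]#[CH:5]`

Two bonds have to be made: C7-C5 forms and O6-C4 forms. None of the drawn bonds breaks outright. Alongside, C7-N8 drops to a single bond, and the triple bond C5-C4 is drawn as a double bond in the product.

Which molecules bring these atoms? The fragment C7, N8, O6 belongs to `C=C/[CH:7]=[N+:8](/C)[O-:6]`, where N8 carries a methyl group and the formal positive charge, O6 the formal negative charge, and C7 a vinyl group. The atoms C4 and C5 belong to `FC(F)(F)[C:4]#[CH:5]`, with the trifluoromethyl group on C4 and a hydrogen on C5. Oxygen thus goes to the substituted carbon and C7 to the terminal one.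

What comes out? The product is `C=C[C@H:7]1[N:8](C)[O:6][C:4](C(F)(F)F)=[CH:5]1`, in which both formal charges are gone and the vinyl group stays untouched on C7.

What shape does the saddle point have? The reacting atoms form a ring of five atoms there. Its geometry, and those of the minima on both sides, were optimised at B3LYP-D3(BJ)/def2-SVP in the gas phase; every other level is a single point on those structures.

How high is the barrier, and how does the number differ from one level to the next? A convention is needed before any value: energies are given in electronic energy at B3LYP-D3(BJ)/def2-SVP in the gas phase, unless something else is named, and a barrier is counted from the separated molecules.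

What do the six levels say for the climb? In the calculation, keeping the structures of the saddle point and of the minima on both sides as B3LYP-D3(BJ)/def2-SVP gave them, the barrier in electronic energy above the separated molecules in the gas phase is 6.8 kcal/mol at B3LYP-D3(BJ)/def2-SVP, 6.3 kcal/mol at B3LYP-D3(BJ)/6-31G(d), 5.0 kcal/mol at PBE0-D3(BJ)/def2-SVP, 9.3 kcal/mol at PBE0-D3(BJ)/def2-TZVP, 11.8 kcal/mol at ωB97X-D/6-311+G(d,p) and 8.6 kcal/mol at ωB97X-D/def2-SVP.

What does the reaction energy look like at the geometry's own level? The computed value is a reaction energy of -46.5 kcal/mol in electronic energy between the separate, relaxed molecules of the two sides at B3LYP-D3(BJ)/def2-SVP in the gas phase. With the other basis set the result is a reaction energy of -47.9 kcal/mol in electronic energy between the separate, relaxed molecules of the two sides at B3LYP-D3(BJ)/6-31G(d)//B3LYP-D3(BJ)/def2-SVP in the gas phase.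

What of the two remaining families of levels? One finds a reaction energy of -53.9 kcal/mol in electronic energy between the separate, relaxed molecules of the two sides at PBE0-D3(BJ)/def2-SVP//B3LYP-D3(BJ)/def2-SVP in the gas phase and a reaction energy of -48.6 kcal/mol in electronic energy between the separate, relaxed molecules of the two sides at PBE0-D3(BJ)/def2-TZVP//B3LYP-D3(BJ)/def2-SVP in the gas phase. Then come a reaction energy of -53.0 kcal/mol in electronic energy between the separate, relaxed molecules of the two sides at ωB97X-D/def2-SVP//B3LYP-D3(BJ)/def2-SVP in the gas phase and a reaction energy of -47.1 kcal/mol in electronic energy between the separate, relaxed molecules of the two sides at ωB97X-D/6-311+G(d,p)//B3LYP-D3(BJ)/def2-SVP in the gas phase.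

How does each barrier stand against that of the geometry's own level? Set against B3LYP-D3(BJ)/def2-SVP, B3LYP-D3(BJ)/6-31G(d)//B3LYP-D3(BJ)/def2-SVP moves the barrier, counted from the separated molecules, by 0.5 kcal/mol, which counts as about the same, both in electronic energy in the gas phase.

Next the second family. Set against B3LYP-D3(BJ)/def2-SVP, PBE0-D3(BJ)/def2-SVP//B3LYP-D3(BJ)/def2-SVP lowers the barrier, counted from the separated molecules, by 1.8 kcal/mol, both in electronic energy in the gas phase. Set against B3LYP-D3(BJ)/def2-SVP, PBE0-D3(BJ)/def2-TZVP//B3LYP-D3(BJ)/def2-SVP raises the barrier, counted from the separated molecules, by 2.5 kcal/mol, both in electronic energy in the gas phase.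

Finally the third family. Set against B3LYP-D3(BJ)/def2-SVP, ωB97X-D/def2-SVP//B3LYP-D3(BJ)/def2-SVP raises the barrier, counted from the separated molecules, by 1.8 kcal/mol, both in electronic energy in the gas phase. Set against B3LYP-D3(BJ)/def2-SVP, ωB97X-D/6-311+G(d,p)//B3LYP-D3(BJ)/def2-SVP raises the barrier, counted from the separated molecules, by 5.0 kcal/mol, both in electronic energy in the gas phase.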